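`N[CH:5]=[O:8].NC(N)[CH3:1]`

The ring in which the bonds change has four atoms at the saddle point, C1, H1, O8 and C5, and the reaction as drawn is `N[CH:5]=[O:8].NC(N)[CH3:1]>>NC(N)[CH2:1][CH:5](N)[OH:8]`. A carbon-carbon bond forms, a hydrogen-oxygen bond forms, a carbon-hydrogen bond breaks and a carbon-oxygen double bond becomes a single bond: this pattern the step shares with the other members of its class, steps that start from two molecules, all from a public data set, all recomputed at one level. The class takes in which changing bonds share an atom and leaves out all else in a structure; in size the members go up to 10 non-hydrogen atoms. One molecule, `N[CH:5]=[O:8]`, is formamide. Its carbonyl carbon C5 bears an amino group and one hydrogen, and O8 is the carbonyl oxygen, bonded to C5 alone. The other molecule, `[CH3:1]C(N)N`, is a chain of two carbons with both amino groups on the same carbon. That carbon also bears one hydrogen and is bonded to C1. C1 is a methyl carbon, and H1 is one of its three hydrogens. The amino groups stand on the carbon next to C1, and C1 itself bears only hydrogens and that neighbour. C5-C1 forms and joins the two molecules through carbon. C1-H1 breaks. O8-H1 forms on the carbonyl oxygen of formamide. C5-O8 drops to a single bond. The product, `NC(N)[CH2:1][CH:5](N)[OH:8]`, is a chain of three carbons with C1 in the middle. New in it are the C5-C1 bond and the hydroxyl group at O8. C5 now bears an amino group, the hydroxyl group, one hydrogen and C1, and C1 now bears two hydrogens. One level throughout, B3LYP-D3(BJ)/def2-SVP, geometries and harmonic frequencies included; 298.15 K, ideal gases at 1 atm each; in this class two molecules meet at the saddle point; each barrier is taken from the separated molecules. A Gibbs free energy of activation adds to the electronic barrier the changes in zero-point energy, thermal enthalpy and, times minus the temperature, entropy. This step's barrier goes from 72.7 kcal/mol in electronic energy to 83.3 kcal/mol in free energy: by +10.6 kcal/mol. Two molecules become one unit at the saddle point, so free motion turns into vibration: the entropy term alone comes to +13.0 kcal/mol. Over 86 counted steps of the class: a median correction of +9.3 kcal/mol, +7.4 kcal/mol to +10.7 kcal/mol for four in five; this step's correction lies inside that range. A margin of 1.9 kcal/mol around the electronic barrier plus 9.3 kcal/mol took in at least four in five of these steps: keep it for a further step. For this step the sum is 82.0 kcal/mol, the computed barrier 83.3 kcal/mol: a gap of 1.3 kcal/mol, inside the margin.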